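`Cl[C:3]#[N+:5][O-:9].O=[N+]([O-])/[CH:6]=[CH:2]/C1CC1`

C3-C2 forms and O9-C6 forms: those are the two new bonds that have to be made. Nothing has to be broken outright. C3-N5 drops to a double bond, and C2-C6 drops to a single bond.

One molecule is `Cl[C:3]#[N+:5][O-:9]`, a nitrile oxide. Its carbon, C3, carries a chlorine atom and a triple bond to N5. N5 carries the formal positive charge, and O9, the terminal oxygen, carries the formal negative charge. The chlorine is the only substituent on this short, unbranched chain of three heavy atoms.

The other molecule is `O=[N+]([O-])/[CH:6]=[CH:2]/C1CC1`. C6 and C2 are the two carbons of its double bond, and each carries one hydrogen. C6 bears the nitro group and C2 bears the cyclopropyl group. The alkene is drawn with these two groups trans. The cyclopropyl group is a ring of three carbons, joined through one of them.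

The oxygen end of the first molecule goes to the nitro-bearing carbon, and its carbon end goes to the cyclopropyl-bearing carbon. The product is `O=[N+]([O-])[C@@H:6]1[O:9][N:5]=[C:3](Cl)[C@H:2]1C1CC1`. Its new ring has five members, and going round it one meets C6, O9, N5, C3 and C2. The formal charges on N5 and O9 are gone, and the nitro group keeps its own.

Each group stays on the atom that carried it. The chlorine remains on C3, which is now doubly bonded to N5. The nitro group remains on C6, which is now also bonded to the ring oxygen, O9. The cyclopropyl group remains on C2, which now lies between C3 and C6. C6 and C2 each keep one hydrogen, and both are drawn as stereocentres in the product.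

A card of this reaction's class is counted over 40 reactions that we have computed ourselves, each with a path that joins its two ends; each is, as drawn, a 1,3-dipolar cycloaddition of a nitrile oxide to an alkene; all of them pair a nitrile oxide with an (E)-1,2-disubstituted alkene, come from parent structures in which the group on the nitrile oxide's carbon and the (E) group on the beta carbon of the nitroalkene are varied, and have 10 to 12 non-hydrogen atoms in all. Energies are electronic energies at ωB97M-V/def2-TZVP//B3LYP-D3(BJ)/def2-SVP in the gas phase; a barrier counts from the separated molecules. On the card the middle eight tenths of the barriers run from 8.7 kcal/mol to 15.9 kcal/mol, around a median of 12.3 kcal/mol. As an estimate for a member left out, the median of the others has a mean absolute error of 3.2 kcal/mol; for 22% of the members it lies within two kcal/mol. The card's estimate for this reaction, made without it, comes to 12.8 kcal/mol. The calculation gives a barrier of 10.3 kcal/mol. Among the card's barriers this one lies inside the span that holds eight of ten. The estimate missed by 2.5 kcal/mol, too high; that is smaller than the card's mean error of 3.2 kcal/mol. At the saddle point, C3-C2: between 2.09 Å and 2.25 Å in eight of ten of the card's reactions, 2.19 Å by the card's estimate, 2.20 Å in the calculation; O9-C6: between 2.24 Å and 2.38 Å in eight of ten of the card's reactions, 2.31 Å by the card's estimate, 2.35 Å in the calculation. By how far its bonds have changed, this is an early transition state.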